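`C[C:6](=[C:4](N)N)/[CH:8]=[CH:1]/C`

The forecaster thought at once of a ring closure: the chain C4, C6, C8, C1 of `C[C:6](=[C:4](N)N)/[CH:8]=[CH:1]/C` joins its two ends to give the four-membered ring of `C[C:6]1=[CH:8][CH:1](C)[C:4]1(N)N`. As drawn, the C4-C1 bond forms, C4-C6 drops to a single bond, C6-C8 rises to a double bond, and C8-C1 drops to a single bond. C4 bears two amino groups, C6 a methyl group and C1 another methyl group.

Where on the path would the saddle point lie? The forecaster reasoned that the nitrogen lone pairs on C4 lend the open chain a stabilisation that would be lost once C4 becomes tetrahedral. It reasoned that the closure should therefore cost energy. The forecaster concluded that the transition state would look like the ring rather than the chain, that is, late.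

How long would the new bond be there? The forecaster expected the two ends to have come close already, with the twisting of the end carbons gone a good way.

How high would the climb be? The forecaster argued that the barrier should carry the cost of the reverse ring opening and, on top of that, the energy cost of the closure and of the lost conjugation.

Now the calculation, beginning with geometry. It gives a C4-C1 distance of 2.17 Å at the transition state, and the finished ring has a C4-C1 distance of 1.60 Å at the product end of the path. As for the course of the path, the path runs in one stage.

How far have the bonds changed at that point? A word on the measures: the charges are IAO charges and the bond orders are of Wiberg's kind, in the IAO basis, at B3LYP-D3(BJ)/def2-SVP. The calculation finds C4-C1 with a bond order of 0.48 at the transition state, and C4-C1 has covered 49% of the way to its product bond order. Around the ring it finds C4-C6 with a bond order of 1.13, C6-C8 with a bond order of 1.61 and C8-C1 with a bond order of 1.28.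

What happens to the charges on the two ends? The calculation gives a charge of 0.23 e on C4 at the reactant end of the path and a charge of -0.17 e on C1. At the saddle point it gives a charge of 0.24 e on C4 at the transition state and a charge of -0.20 e on C1.

What does the closure cost? On the convention: energies are given in electronic energy at ωB97M-V/def2-TZVP//B3LYP-D3(BJ)/def2-SVP in the gas phase, unless something else is named, and a barrier is counted from the minimum at the reactant end of the path. The calculation gives a barrier of 41.5 kcal/mol in electronic energy above the minimum at the reactant end of the path at ωB97M-V/def2-TZVP//B3LYP-D3(BJ)/def2-SVP in the gas phase. For the step as a whole it gives a reaction energy of 9.4 kcal/mol in electronic energy between the minima at the two ends of the path at ωB97M-V/def2-TZVP//B3LYP-D3(BJ)/def2-SVP in the gas phase.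

The verdicts come item by item. On the position of the saddle point: the blind forecast that the transition state would be late does not hold: the saddle point is central. On the length of the new bond: the blind forecast of 2.15 Å for C4-C1 at the transition state came out 0.02 Å too short, which counts as a hit. On the barrier: the blind forecast of 39.0 kcal/mol for the barrier in electronic energy above the minimum at the reactant end of the path at ωB97M-V/def2-TZVP//B3LYP-D3(BJ)/def2-SVP in the gas phase came out 2.5 kcal/mol too low.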